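Which bonds change in this reaction, and what can I learn from its saddle point?

Start with the groups at the reacting atoms, which you can read straight from the reaction as drawn: `c1cncc(-c2ccc[c:5]([N+:1]#[C-:3])c2)c1>>c1cncc(-c2ccc[c:5]([C:3]#[N:1])c2)c1`. As drawn, from left to right, this step is a rearrangement of an isocyanide to a nitrile.

Three atoms carry labels in the reactant. C5 is a carbon of a six-membered benzene ring, and its two ring neighbours each bear a hydrogen atom and no other group. C5 also bears the isocyanide group through N1, whose other atom is the terminal carbon C3. A triple bond joins N1 and C3, N1 has a formal charge of plus one, and C3 has a formal charge of minus one. C3 carries no further substituent.

The other group on this benzene ring is a pyridine ring, a second six-membered ring with one nitrogen atom. A single carbon-carbon bond joins the two rings. Counting around the benzene ring from C5, one ring carbon bearing hydrogen stands between C5 and the carbon that holds the pyridine ring, which places the two groups meta to each other. On the pyridine side, one ring carbon stands between the linking carbon and the ring nitrogen. None of these pyridine atoms carries a label, and neither ring has a bond on the list of changes.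

The equation holds one molecule on each side, and every atom on the left appears on the right. Two bonds change: C5-N1 breaks and C5-C3 forms. The product is new in one respect: C5 now bears the cyano group through C3, N1 is the terminal atom, and neither atom carries a formal charge.

B3LYP-D3(BJ)/def2-SVP for energies, geometries and harmonic frequencies alike, an ideal gas at 298.15 K and 1 atm; in this class one molecule passes through the saddle point, and barriers count from the reactant at its lowest located minimum. A Gibbs free energy of activation adds to the electronic barrier the changes in zero-point energy, thermal enthalpy and, times minus the temperature, entropy. A correction of -1.5 kcal/mol leads from 42.2 kcal/mol in electronic energy to 40.7 kcal/mol in free energy. 192 reactions of the class are counted: their median correction is -1.5 kcal/mol, and four of five run from -1.9 kcal/mol to -1.3 kcal/mol; here it lies inside that range. Taking 1.5 kcal/mol off the electronic barrier of each of these reactions gave the one in free energy to within 0.4 kcal/mol in at least four cases in five: the margin to keep. 42.2 kcal/mol less 1.5 kcal/mol leaves 40.7 kcal/mol; computed: 40.7 kcal/mol; the gap, 0.0 kcal/mol, lies inside the margin.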